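Look at the two structures with me, and start where the forecaster started. The forecaster thought at once of a cycloaddition in which one ring supplies four carbons and the alkene supplies two. Before we follow that thought, let us fix the names: partner A is `Cl[c:4]1[cH:7][cH:3][cH:1]o1`, which bears C1, C3, C4 and C7, and partner B is `CC(=O)/[CH:6]=[CH:5]/Cl`, which bears C5 and C6. The whole change, with labels, is `Cl[c:4]1o[cH:1][cH:3][cH:7]1.CC(=O)/[CH:6]=[CH:5]/Cl>>CC(=O)[C@@H:6]1[C@@:4]2(Cl)O[C@H:1]([CH:3]=[CH:7]2)[C@H:5]1Cl`.

What can you read off the drawing yourself? Partner A is a five-membered ring with one oxygen, and C4 carries a chlorine. In partner B the acetyl group stands on C6 and a chlorine stands on C5. Two bonds form, C4-C6 and C1-C5, and the product is a bicycle with an oxygen bridge.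

Now the reasoning toward the numbers. The forecaster reasoned that the ring of partner A would give up a special stabilization in this step, and it reasoned that the oxygen-bridged adduct would be costly to build. Both points, in the forecaster's view, should push the barrier above that of an open-chain diene. Which end of each partner would react most readily? The forecaster argued that the lone pair of the chlorine on C4 should send electron density to C1. It reasoned that the acetyl group on C6 should make C5 the most electrophilic carbon of the alkene. The forecaster concluded that C1-C5 would be the more advanced contact at the saddle point, and that C4-C6 would trail it. The forecaster also thought that even the stronger contact would still be long, and it expected the transition state to lie early on the path.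

So much for what the structures suggest; now to the optimised saddle point. The reacting atoms form a ring of six atoms there, in the endo arrangement, with the acetyl carbonyl group s-cis to the C5-C6 double bond, and the structure carries a single imaginary frequency of 501i cm-1. How long is the contact at the chlorine-bearing carbon? The geometry has a C4-C6 distance of 2.42 Å at the transition state. On that length, the forecast of 2.58 Å for C4-C6 is 0.16 Å longer than the calculated value. And the other contact? Here the calculation finds a C1-C5 distance of 1.92 Å. The forecast of 2.12 Å for C1-C5 is 0.20 Å longer than the calculated value.

Lengths are one way to describe a saddle point; bond orders are another. A word on terms: by bond order is meant the Wiberg bond order in the IAO basis, by charge the IAO charge, at B3LYP-D3(BJ)/def2-SVP. Counted that way, C4-C6 has covered 29% of the way to its product bond order at the transition state, and C1-C5 has covered 58% of the way to its product bond order. Where does that place the saddle point along the path? You can take the mean: on average the two forming bonds stand at 43% of their change in bond order. As for its position, the blind forecast that the transition state would be early does not hold: the transition state is central.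

What is left is the height of the climb. You need a convention for that: barriers are counted from the separated molecules; unless something else is named they are given in electronic energy, in the gas phase, at B3LYP-D3(BJ)/def2-TZVP//B3LYP-D3(BJ)/def2-SVP. How does the energy divide between the two molecules? At the level of the geometry, the 20.2 kcal/mol of electronic energy to distort partner A, the 16.0 kcal/mol of electronic energy to distort partner B and the electronic interaction energy of -22.8 kcal/mol between them add up to the barrier of 13.4 kcal/mol in electronic energy above the separated molecules at B3LYP-D3(BJ)/def2-SVP in the gas phase. With the bigger basis set the same saddle point has a barrier in electronic energy above the separated molecules at B3LYP-D3(BJ)/def2-TZVP//B3LYP-D3(BJ)/def2-SVP in the gas phase that comes to 17.6 kcal/mol. Set against this value, the blind forecast of 17.5 kcal/mol for the barrier in electronic energy above the separated molecules at B3LYP-D3(BJ)/def2-TZVP//B3LYP-D3(BJ)/def2-SVP in the gas phase lies 0.1 kcal/mol under the calculated value and counts as a hit.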